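On seeing the structures, the forecaster thought of a single event in which one molecule would fall into three. The reactant is `CC(C)(C)C(N)OC=O`, and the labelled reaction is `C[C:7](C)(C)[CH:1](N)[O:3][CH:9]=[O:5]>>[O+:5]#[C-:9].C[CH:7](C)C.N[CH:1]=[O:3]`. Read off the drawing, a tert-butyl carbon, C7, is bonded to C1, which carries an amino group and the oxygen O3. O3 is bonded to the formyl carbon C9, which carries H9 and the carbonyl oxygen O5. On the product side stand carbon monoxide, isobutane and formamide. So C7-C1 breaks, C9-O3 breaks, C9-H9 breaks, and C7-H9 forms.

The forecaster reasoned that the amino group on C1 could push electron density toward C1 as the bond to C7 loosens. It thought that the tertiary carbon could tolerate some radical or anionic character while it picks up the hydrogen. Against that, the forecaster judged that cutting an unactivated carbon-carbon bond while a hydrogen moves off a carbonyl carbon should be costly. It also thought that carbon monoxide would be a poor leaving fragment from an ester carbon, so the barrier was expected to stand above those of ordinary pericyclic reactions.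

On geometry, the forecaster argued that the carbon-carbon bond should be stretched considerably, because it would have to be largely broken before the hydrogen could be delivered to C7. The bond from the formyl carbon to its hydrogen was expected to be stretched moderately. The forecaster assumed strong bonds in the products and a good driving force, but it also thought that much bond cleavage would be needed at the top. Weighing the two, the forecaster concluded that the transition state should be central.

Now to what the calculation gives for the saddle point, where the reacting atoms form a ring of five atoms. The four changing bonds come out at 1.55 Å for C7-H9 and 1.25 Å for C9-H9 and 2.56 Å for C7-C1 and 1.61 Å for C9-O3 at the transition state. For the hydrogen between its two carbons, C9-H9 at the transition state, 1.25 Å, is shorter than C7-H9, 1.55 Å.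

Lengths alone do not tell a chemist what share of a bond remains, and bond orders help there; the bond orders are of Wiberg's kind, in the IAO basis and the charges are IAO charges, at B3LYP-D3(BJ)/def2-SVP on the data set's geometries. The calculation gives a C7-C1 bond order of 0.32 at the transition state and a C9-H9 bond order of 0.61. The bond that takes up the hydrogen shows a C7-H9 bond order of 0.28, and the ester bond shows a C9-O3 bond order of 0.67. Put as shares of the whole change: C7-C1 has made 66% of its change in bond order, and C9-H9 has made 31% of its change in bond order. On the hydrogen transfer itself: C9-H9 and C7-H9 are about equally far along at the transition state. On the two bonds at C7: at the transition state, C7-H9 is less advanced than C7-C1. Over the set, on average the four forming and breaking bonds stand at 42% of their change in bond order at the transition state, and the calculation gives a synchronicity of 0.80 at the transition state. The charges put -0.14 e on C7 at the transition state and 0.22 e on C1.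

With the geometry in hand, the remaining question is how high the saddle point stands. A word on conventions: energies are given in electronic energy at B3LYP-D3/TZVP in the gas phase, unless something else is named, and a barrier is counted from the reactant as the data set optimised it on its own. Bond orders and charges are ours, at B3LYP-D3(BJ)/def2-SVP on the geometries of the RGD1 data set; the energies are that set's own, at B3LYP-D3/TZVP; the set assigned the saddle point to this reaction with a trained classifier, and it reports no path followed from it at a DFT level. The calculation gives an 80.1 kcal/mol barrier in electronic energy at B3LYP-D3/TZVP in the gas phase (above the reactant as the data set optimised it on its own). The balance between the two sides comes out as a reaction energy of 8.7 kcal/mol in electronic energy at B3LYP-D3/TZVP in the gas phase (between the molecules of the two sides, each as the data set optimised it on its own). For the back reaction of the three fragments the calculation gives a reverse barrier of 71.4 kcal/mol in electronic energy at B3LYP-D3/TZVP in the gas phase (above the separate products, each as the data set optimised it on its own).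

That leaves the verdicts, item by item. On the barrier: the blind forecast of 62.0 kcal/mol for the barrier in electronic energy at B3LYP-D3/TZVP in the gas phase (above the reactant as the data set optimised it on its own) was 18.1 kcal/mol too low. On the bond from the formyl carbon to the hydrogen: the blind forecast of 1.45 Å for C9-H9 at the transition state was 0.20 Å too long. On the carbon-carbon bond: the forecast of 2.25 Å for C7-C1 was 0.31 Å too short. On the position of the saddle point: the blind forecast that the transition state would be central holds: the transition state is central.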